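`FC(F)(F)[C:3]#[N+:1][O-:8].CO/[CH:7]=[CH:9]/C#N`

The bonds that change here all lie in a ring of five atoms: C3, N1 and O8 from one partner, C7 and C9 from the other. The three-atom partner is `FC(F)(F)[C:3]#[N+:1][O-:8]`, with a trifluoromethyl group on C3, a formal positive charge on N1 and a formal negative charge on O8. The two-atom partner is `CO/[CH:7]=[CH:9]/C#N`, an alkene that carries a methoxy group on C7 and a cyano group on C9. The product is `CO[C@@H:7]1[C:3](C(F)(F)F)=[N:1][O:8][C@H:9]1C#N`, a five-membered ring holding one nitrogen and one oxygen atom next to each other.

Reading the drawings side by side gives the list of changes. C3-C7 forms and O8-C9 forms, and these two new bonds close the ring. C3-N1 drops to a double bond, and C7-C9 drops to a single bond. The methoxy carbon ends up joined to the carbon that bears the trifluoromethyl group, and the cyano carbon ends up joined to oxygen.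

That much the structures tell. What they leave open is what I want to know as somebody who makes such rings. How high is the climb? Where on the way from the two partners to the ring does the top of the hill lie? And do the two new bonds close at one pace, or does one of them go before the other?

Two conventions are needed to follow the path. On energies: unless something else is named, an energy here is an electronic energy at B3LYP-D3(BJ)/def2-SVP in the gas phase, and a barrier is counted from the complex of the two partners. On the bonds: bond orders are Wiberg bond orders in the IAO basis and charges are IAO charges.

Now walk from the reactant end toward the product. The thing to watch at each stop is the pair of gaps that must close, carbon to carbon on one side of the ring and oxygen to carbon on the other. The stop that matters for the height of the hill is its top, and the calculation finds that at 33% of the stretch of the path in which the bonds change the electronic energy at B3LYP-D3(BJ)/def2-SVP in the gas phase is 18.4 kcal/mol above the complex of the two partners, with C3-C7 at 2.06 Å (bond order 0.37), O8-C9 at 2.39 Å (0.21). As for the place of the saddle point, the transition state lies at 33% of the stretch of the path in which the bonds change.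

The height of this hill can then be put down as one figure. The geometry's own method yields a barrier of 18.4 kcal/mol in electronic energy above the complex of the two partners at B3LYP-D3(BJ)/def2-SVP in the gas phase. A second energy evaluation on the same geometries returns a barrier of 21.6 kcal/mol in electronic energy above the complex of the two partners at ωB97M-V/def2-TZVP//B3LYP-D3(BJ)/def2-SVP in the gas phase.

Beyond the top, the same two gaps are again what to look at, together with the energy. How do the carbon-carbon contact and the oxygen-carbon contact stand once the ring is close to its final form? In the computed path, at 74% of the stretch of the path in which the bonds change the electronic energy at B3LYP-D3(BJ)/def2-SVP in the gas phase is 1.4 kcal/mol below the complex of the two partners, with C3-C7 at 1.60 Å (bond order 0.88), O8-C9 at 1.99 Å (0.60).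

That leaves the question of pace between the two ring-closing bonds. Each of them has a place on the path where its change reaches the midpoint: C3-C7 is half changed at 39% of the stretch of the path in which the bonds change, and O8-C9 is half changed at 58% of that stretch. On the sequence itself, along the path C3-C7 changes before O8-C9.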